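I start with what is drawn: `C[Si](C)(C)O[CH2:7][CH2:6][S@@:3](C)=[O:5]>>C[S:3][OH:5].C[Si](C)(C)O[CH:7]=[CH2:6]`. C7 carries a trimethylsilyloxy group and H7. C6 is a methylene carbon joined to C7 and to S3. S3 carries a methyl group and O5. One molecule stands on the left and two stand on the right. I go through the bonds one at a time. H7-O5 forms. H7-C7 breaks. C6-S3 breaks. C7-C6 rises to a double bond, and S3-O5 drops to a single bond. So one bond forms, two break, and the silyloxy group stays on C7 throughout.

As drawn, from left to right, this step is a sulfoxide syn elimination.

The drawing gives me no height, so I turn to what the forecaster made of these structures. The forecaster pictured one cyclic transition state for all of these changes. It reasoned that the oxygen on C7 would feed a lone pair into the forming double bond. It thought the same oxygen would polarize the H7-C7 bond and assist the transfer to O5. The forecaster expected a barrier beneath that of a plain dialkyl sulfoxide. The forecaster judged the bonds traded to be roughly balanced in electronic energy. It reasoned that the oxygen on C7 would add some stabilization to the alkene. It expected the products to lie above the reactant.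

Before any energy, I fix my convention. Unless something else is named, an energy here is an electronic energy at ωB97M-V/def2-TZVP on geometries from B3LYP-D3(BJ)/def2-SVP in the gas phase, and a barrier is counted from the reactant at its lowest located minimum.

I go to the saddle point. The calculation finds a barrier in electronic energy above the reactant at its lowest located minimum at ωB97M-V/def2-TZVP//B3LYP-D3(BJ)/def2-SVP in the gas phase that comes to 40.1 kcal/mol. The blind forecast of 27.0 kcal/mol for the barrier in electronic energy above the reactant at its lowest located minimum at ωB97M-V/def2-TZVP//B3LYP-D3(BJ)/def2-SVP in the gas phase lies 13.1 kcal/mol under the calculated value.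

That is the bare electronic figure. I now move away from it, one term at a time. Zero-point energy is the vibrational energy that a molecule keeps even at absolute zero. With that term in, I get a barrier in electronic energy with zero-point energy above the reactant at its lowest located minimum at ωB97M-V/def2-TZVP//B3LYP-D3(BJ)/def2-SVP in the gas phase that comes to 35.9 kcal/mol. Enthalpy is my next stop, and I write down a barrier in enthalpy above the reactant at its lowest located minimum at ωB97M-V/def2-TZVP//B3LYP-D3(BJ)/def2-SVP in the gas phase that comes to 35.9 kcal/mol. Then I take the free energy and note a barrier in free energy (harmonic, 1 atm) above the reactant at its lowest located minimum at ωB97M-V/def2-TZVP//B3LYP-D3(BJ)/def2-SVP in the gas phase that comes to 35.3 kcal/mol. The low modes are the next thing to treat, and I have a barrier in free energy (low modes after Grimme, 1 atm) above the reactant at its lowest located minimum at ωB97M-V/def2-TZVP//B3LYP-D3(BJ)/def2-SVP in the gas phase that comes to 35.6 kcal/mol. I change the standard state and record a barrier in free energy (harmonic, 1 M) above the reactant at its lowest located minimum at ωB97M-V/def2-TZVP//B3LYP-D3(BJ)/def2-SVP in the gas phase that comes to 35.3 kcal/mol. With both treatments in place, I hold a barrier in free energy (low modes after Grimme, 1 M) above the reactant at its lowest located minimum at ωB97M-V/def2-TZVP//B3LYP-D3(BJ)/def2-SVP in the gas phase that comes to 35.6 kcal/mol.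

Now I ask where the count starts. The minimum at the reactant end of the path is a starting point of its own. From it I count a barrier in electronic energy above the minimum at the reactant end of the path at ωB97M-V/def2-TZVP//B3LYP-D3(BJ)/def2-SVP in the gas phase that comes to 40.1 kcal/mol.

Last, I go past the saddle point to where the step leads. I note a reaction energy in electronic energy between the minima at the two ends of the path at B3LYP-D3(BJ)/def2-SVP in the gas phase that comes to -0.1 kcal/mol. I also note a reaction energy in electronic energy between the minima at the two ends of the path at ωB97M-V/def2-TZVP//B3LYP-D3(BJ)/def2-SVP in the gas phase that comes to 9.9 kcal/mol. I close the count with a reaction energy in electronic energy between the separate, relaxed molecules of the two sides at ωB97M-V/def2-TZVP//B3LYP-D3(BJ)/def2-SVP in the gas phase that comes to 16.9 kcal/mol. The blind forecast of 6.0 kcal/mol for the reaction energy in electronic energy between the separate, relaxed molecules of the two sides at ωB97M-V/def2-TZVP//B3LYP-D3(BJ)/def2-SVP in the gas phase lies 10.9 kcal/mol under the calculated value.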